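I take the drawing as it stands: `[C@](C(F)(F)F)(C[N:7]1C[C@H](C)O[C@H](C)C1)(CC(C)(C)c1cc(F)ccc1OC)O.c1cc(ccc1[CH2:3][Br:5])F>>COc1ccc(F)cc1C(C)(C)C[C@@](O)(C[N@+:7]1([CH2:3]c2ccc(F)cc2)C[C@@H](C)O[C@@H](C)C1)C(F)(F)F.[Br-:5]`.

I look at N7 in the substrate. It has three bonds, all to carbon, and no hydrogen. Two of those carbons are ring methylenes. The third is a chain methylene. That chain methylene is joined to a carbon bearing a hydroxyl group and a trifluoromethyl group. The chain goes on to a carbon with two methyl groups and a benzene ring that carries a methoxy group and a fluorine. One ring in the substrate has six atoms and holds one oxygen. Two of its carbons bear methyl groups, and each of those is bonded to a ring methylene.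

Now the other partner. C3 is a methylene. It carries Br5 and a benzene ring with a fluorine opposite the point of attachment.

I compare the two sides of the arrow and commit to the list. N7-C3 forms. C3-Br5 breaks. Nothing else changes its connections. In the product N7 holds four carbons and is drawn as a cation, and Br5 is drawn as bromide. The change drawn is a substitution of halide by a tertiary amine.

I want sizes for the two changing bonds. For the bond that must break, the computation shows C3-Br5 measuring 1.96 Å in the path's first minimum. The new bond appears with N7-C3 of length 1.52 Å at the path's end. What do the two bonds measure at the transition state? The optimised structure shows lengths of 2.11 Å for N7-C3 and 2.54 Å for C3-Br5 in the transition state.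

Now I need bonding and charge, and the charges and the Wiberg bond orders come from GFN2-xTB. How much of each bond is present in that same structure? I read a bond order of 0.26 for N7-C3 at the saddle point and a bond order of 0.51 for C3-Br5. Which partner gives electrons? The substrate has given up charge at the saddle point, and the fluorobenzyl bromide has taken up charge at the saddle point.

My final question: how high is this step?

A neural network potential named OrbMol v2 produced both geometries and energies. I fix the terms: gas-phase free energy (low modes after Grimme, at 298 K and 1 atm) is meant, counted from the partners' complex, save where noted. This step carries a barrier of 36.8 kcal/mol. The path was followed from one starting conformer. The potential mimics ωB97M-V in def2-TZVPD.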